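Start with what is drawn. The reactant `N#C[c:2]1[n:6][cH:1][cH:9][nH:4]1` is a five-membered ring of two nitrogens and three carbons. C2 sits between the two nitrogens and carries the cyano group. N4 bears a hydrogen, N6 bears none. C1 is attached to N6, C9 is attached to N4, and each of these two carbons carries one hydrogen. The product `[H]/[N:4]=[C:2](\C#N)[N:6]1[CH:1]=[CH:9]1` keeps the cyano group on C2, but the ring is now a three-membered one made of N6, C1 and C9, hanging from C2 through N6. N4 still holds its hydrogen and is drawn with a double bond to C2, outside the ring.

Two bonds do the main work. C9-N4 breaks, which opens the five-membered ring. N6-C9 forms, which closes the small ring. The reacting atoms C9, N4, C2 and N6 make up a ring of four atoms at the transition state, with C9 passing from one nitrogen to the other across C2.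

What would one expect from the structures alone? The forecaster reasoned that the cyclic delocalisation of the reactant would be destroyed and that the small ring of the product would be a costly arrangement. It thought the cyano group could give only marginal help. The forecaster therefore expected a strongly uphill step with a barrier above the product's energy. From that it inferred that the transition state should lie late, with C9 already away from N4. The forecaster argued that the old bond would have to lengthen before the new one could gain strength, so the rupture should run ahead of the closure. It pictured both events crossing a single saddle, so the path should run in one stage.

Now the path itself, with two conventions up front. On energies, barriers are counted from the minimum at the reactant end of the path; unless something else is named they are given in electronic energy, in the gas phase, at B3LYP-D3(BJ)/def2-SVP. On bonding, by bond order is meant the Wiberg bond order in the IAO basis, by charge the IAO charge.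

At the reactant end the thing to look at is how C9 stands between its two nitrogens: at 2% of the stretch of the path in which the bonds change the electronic energy at B3LYP-D3(BJ)/def2-SVP in the gas phase is 19.1 kcal/mol above the minimum at the reactant end of the path, with N6-C9 at 2.26 Å (bond order 0.05), C9-N4 at 1.58 Å (1.11).

Next, how do the two bonds share the stretch? On the sequence, the blind forecast that C9-N4 would change before N6-C9 along the path holds: along the path C9-N4 changes before N6-C9. On the number of events, the forecast that the path would run in one stage holds: along the path the bonds change in one stage.

Where is the top? The calculation places it so that the transition state comes at 73% of the stretch of the path in which the bonds change. On its position, the blind forecast that the transition state would be late holds: judged by how far the bond changes have come, the transition state is late.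

How high is it? The calculation gives a 115.4 kcal/mol barrier in electronic energy above the minimum at the reactant end of the path at B3LYP-D3(BJ)/def2-SVP in the gas phase. With the second functional on the same geometry it gives a 115.5 kcal/mol barrier in electronic energy above the minimum at the reactant end of the path at ωB97M-V/def2-TZVP//B3LYP-D3(BJ)/def2-SVP in the gas phase. As for the height, the blind forecast of 80.0 kcal/mol for the barrier in electronic energy above the minimum at the reactant end of the path at B3LYP-D3(BJ)/def2-SVP in the gas phase came out 35.4 kcal/mol too low.

Beyond the top, the question is where C9 stands once the small ring is closing and what the energy is there: at 98% of the stretch of the path in which the bonds change the electronic energy at B3LYP-D3(BJ)/def2-SVP in the gas phase is 106.0 kcal/mol above the minimum at the reactant end of the path, with N6-C9 at 1.68 Å (bond order 0.83), C9-N4 at 2.59 Å (0.06).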